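`COC(=O)[C:4]1=[C:8](c2ccc(C#N)cc2)[CH2:9][O:6][C:3](=O)[CH2:7]1`

A: C4 carries the ester group, and C8 carries a phenyl ring with a cyano group at its para position. A double bond joins C4 and C8. The methylene C9 sits between C8 and the ring oxygen O6, and the methylene C7 sits between C4 and the carbonyl carbon C3. The ring is six-membered.

B: Write the step out.

A: The step as drawn runs `COC(=O)[C:4]1=[C:8](c2ccc(C#N)cc2)[CH2:9][O:6][C:3](=O)[CH2:7]1>>COC(=O)[C:4]([C:8](c1ccc(C#N)cc1)=[CH2:9])=[CH2:7].O=[C:3]=[O:6]`. As drawn, from left to right, this step is a retro-hetero-Diels-Alder loss of carbon dioxide from a 3,6-dihydro-2-pyranone to a diene.

B: What has to change?

A: C7-C3 breaks and C9-O6 breaks. C7-C4 rises to a double bond, and C8-C9 rises to a double bond. C4-C8 drops to a single bond. O6-C3 rises to a double bond, and O6 leaves with C3 as carbon dioxide.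

B: What would one forecast from the structures alone?

A: The forecaster reasoned that C9-O6 was the weaker bond and C7-C3 the stronger one. It reasoned that stretching C9-O6 would put partial positive character on C9 next to the aryl-bearing C8. The ester group on C4 was thought to give C7 little help in losing C3. C9-O6 should run ahead of C7-C3 along the path. The transition state should be central, with both bonds stretched. The forecaster expected one stage through one transition state, with no intermediate on the way. The barrier should carry the cost of stretching two sigma bonds in one transition state.

B: Then to the calculation. On what footing do we read it?

A: Energies are given in electronic energy at B3LYP-D3(BJ)/def2-SVP in the gas phase, unless something else is named, and a barrier is counted from the minimum at the reactant end of the path. Bond orders are Wiberg bond orders in the IAO basis and charges are IAO charges.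

B: Where do C7-C3 and C9-O6 stand at the opening point of the stretch?

A: At 3% of the stretch of the path in which the bonds change the electronic energy at B3LYP-D3(BJ)/def2-SVP in the gas phase is 13.5 kcal/mol above the minimum at the reactant end of the path, with C7-C3 at 1.53 Å (bond order 0.93), C9-O6 at 1.60 Å (0.86).

B: Where does the transition state lie?

A: The transition state lies at 53% of the stretch of the path in which the bonds change. The blind forecast that the transition state would be central holds: judged by how far the bond changes have come, the transition state is central.

B: How high does it stand?

A: The calculation gives a 43.1 kcal/mol barrier in electronic energy above the minimum at the reactant end of the path at B3LYP-D3(BJ)/def2-SVP in the gas phase. Beside it stands a 48.6 kcal/mol barrier in electronic energy above the minimum at the reactant end of the path at ωB97M-V/def2-TZVP//B3LYP-D3(BJ)/def2-SVP in the gas phase. The blind forecast of 36.0 kcal/mol for the barrier in electronic energy above the minimum at the reactant end of the path at B3LYP-D3(BJ)/def2-SVP in the gas phase was 7.1 kcal/mol too low.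

B: Do C7-C3 and C9-O6 change together or one after the other?

A: The blind forecast that C9-O6 would change before C7-C3 along the path holds: along the path C7-C3 lags behind C9-O6. C9-O6 reaches half of its change at 41% of the stretch of the path in which the bonds change, and C7-C3 reaches half of its change at 59% of that stretch.

B: How many stages does the path run in?

A: The blind forecast that the path would run in one stage holds: the path runs in one stage.

B: Where do C7-C3 and C9-O6 stand at the last point you have?

A: At 97% of the stretch of the path in which the bonds change the electronic energy at B3LYP-D3(BJ)/def2-SVP in the gas phase is 21.7 kcal/mol above the minimum at the reactant end of the path, with C7-C3 at 2.35 Å (bond order 0.08), C9-O6 at 2.45 Å (0.03). The point at 97% of that stretch is not the path's end: its energy stands 24.8 kcal/mol above the minimum at the product end of the path. The calculation finds a -3.1 kcal/mol reaction energy in electronic energy between the minima at the two ends of the path at B3LYP-D3(BJ)/def2-SVP in the gas phase.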